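Question: from the one reactant `[CH3:6][C@@:9]1([CH:10]=O)[CH2:2][O:5]1`, which bonds change in each of two rival channels, how far have they changed at each saddle point, and how high is each barrier?

Read the reactant as drawn. It is a three-membered ring of C9, O5 and C2. C9 has no hydrogen and bears two groups outside the ring, a methyl group with carbon C6 and a formyl group with carbon C10. C2 is the methylene member of the ring and bears H2. The methyl carbon C6 bears H6.

Channel 1 is `C[C@:9]1(C=O)[O:5][CH2:2]1>>C[C@H:9](C=O)[O+:5]=[CH-:2]`. The ring bond C9-C2 breaks, C2-H2 breaks and C9-H2 forms. The three reacting atoms make a ring of three at the transition state, and the product is one open-chain molecule with formal charges on O5 and C2.

Channel 2 is `O=[CH:10][C@:9]1([CH3:6])CO1>>C1O[C:9]1=[CH2:6].O=[CH2:10]`. The bond C9-C10 outside the ring breaks, C6-H6 breaks and C10-H6 forms. The reacting atoms make a ring of four at the transition state. The three-membered ring is kept, and the product side holds two molecules, `C=C1CO1` and `C=O`.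

From the structures alone, the forecaster reasoned that opening the ring in channel 1 would help the transition state. It thought that the hydrogen shift there would be compact and aligned with the breaking bond. For channel 2 the forecaster pictured a bent hydrogen transfer with poor overlap in the four-membered arrangement. The forecaster expected that channel 1 would have the lower barrier.

Now the geometry of each saddle point. For channel 1 the calculation gives C9-H2 at 1.16 Å and C2-H2 at 1.61 Å and C9-C2 at 1.89 Å at the transition state of channel 1. For channel 2 it gives C10-H6 at 1.21 Å and C6-H6 at 1.69 Å and C9-C10 at 1.70 Å at the transition state of channel 2.

How far has each bond changed? A word on the measure: bond orders are Wiberg bond orders in the IAO basis, at B3LYP-D3(BJ)/def2-SVP on the data set's geometries. For the two bonds to H2, C2-H2 and C9-H2 are about equally far along at the transition state of channel 1. In the other saddle point, at the transition state of channel 2, C10-H6 is further along than C9-C10, and C6-H6 is further along than C9-C10 at the transition state of channel 2. On evenness, the synchronicity at the transition state of channel 1, 0.96, is larger than that at the transition state of channel 2, 0.79. On position, the transition state is late in both channels.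

The energies need a convention: what follows is electronic energy at ωB97X-D3/def2-TZVP in the gas phase wherever nothing else is named, with each barrier counted from the reactant as the data set optimised it. The energies at ωB97X-D3/def2-TZVP are those of the data set of Grambow, Pattanaik and Green; the set checked for each saddle point that the motion of the imaginary mode fits the bonds that change and reports no path followed down from any of them; bond orders, charges and any energy named at B3LYP-D3(BJ)/def2-SVP are ours, on the data set's geometries. On which barrier is which, the blind forecast that channel 1 would have the lower barrier holds: the barrier in electronic energy at ωB97X-D3/def2-TZVP in the gas phase (above the reactant as the data set optimised it) on channel 1, 83.9 kcal/mol, is lower than that on channel 2, 94.1 kcal/mol. By the calculation, the barrier in electronic energy at ωB97X-D3/def2-TZVP in the gas phase (above the reactant as the data set optimised it) of channel 2 lies 10.2 kcal/mol above that of channel 1. On the size of the gap, the blind forecast of 10.0 kcal/mol for the gap by which channel 1 would lie below the other, both barriers taken in electronic energy at ωB97X-D3/def2-TZVP in the gas phase (above the reactant as the data set optimised it), came out 0.2 kcal/mol too small, which counts as a hit. No winner is named among these channels: the data set holds further channels from this reactant that are not told here. For the two sides of each step, the calculation finds that the reaction energy in electronic energy at ωB97X-D3/def2-TZVP in the gas phase (between the two sides as the data set optimised them) on channel 1, 53.6 kcal/mol, is higher than that on channel 2, 38.9 kcal/mol.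

What remains is the mean progress of the bonds at the two saddle points. By the calculation, the mean share of their change in bond order that the three forming and breaking bonds have made at the transition state of channel 2, 63%, is smaller than that at the transition state of channel 1, 75%. Does the mean share of bond-order change go along with the barrier here? In this pair the lower barrier in electronic energy at ωB97X-D3/def2-TZVP in the gas phase goes with the larger mean share of their change in bond order that the three forming and breaking bonds have made at the transition state.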